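`Cc1[cH:9][cH:7][n:2][nH:5]1`

Look at the bonds that have to change. C9-H9 breaks and C7-H9 forms: the hydrogen H9 leaves one ring carbon and lands on the ring carbon next to it. You can follow it in the labelled reaction, `Cc1[cH:9][cH:7][n:2][nH:5]1>>CC1=[C+:9][CH2:7][N-:2][NH:5]1`.

What do the drawings tell you? The reactant `Cc1[cH:9][cH:7][n:2][nH:5]1` is a five-membered ring with two adjacent nitrogen atoms, N2 and N5, and a methyl group on the carbon beside N5. In the product `CC1=[C+:9][CH2:7][N-:2][NH:5]1` the atom C7 carries two hydrogens, C9 carries none and is drawn with a positive formal charge, and N2 is drawn with a negative one. N5 keeps its hydrogen throughout. And which atoms take part at the saddle point? Three of them: C9, H9 and C7 form a ring of three atoms there, the hydrogen bridging the two carbons it travels between.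

Now the questions. How high is the climb from the reactant to that saddle point? How much energy separates the two ends of the path? And how much does each number move when the level changes while the structures stay as they were optimised?

You need a convention at this point: the level is B3LYP-D3(BJ)/def2-SVP in the gas phase and the energies are given in electronic energy, unless something else is named; a barrier is counted from the minimum at the reactant end of the path.

For the climb, the calculation gives a barrier in electronic energy above the minimum at the reactant end of the path at B3LYP-D3(BJ)/def2-SVP in the gas phase that comes to 87.7 kcal/mol. For the distance between the two ends it gives a reaction energy in electronic energy between the minima at the two ends of the path at B3LYP-D3(BJ)/def2-SVP in the gas phase that comes to 83.8 kcal/mol.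

What happens when you take the related level next? The calculation gives a barrier in electronic energy above the minimum at the reactant end of the path at B3LYP/def2-SVP//B3LYP-D3(BJ)/def2-SVP in the gas phase that comes to 87.7 kcal/mol. As for the shift, going from B3LYP-D3(BJ)/def2-SVP to B3LYP/def2-SVP//B3LYP-D3(BJ)/def2-SVP, in electronic energy in the gas phase, moves the barrier, counted from the minimum at the reactant end of the path, by 0.0 kcal/mol, which counts as about the same. Between the two ends you find a reaction energy in electronic energy between the minima at the two ends of the path at B3LYP/def2-SVP//B3LYP-D3(BJ)/def2-SVP in the gas phase that comes to 83.8 kcal/mol.

Then comes the third level, which differs in name throughout. Here the calculation gives a barrier in electronic energy above the minimum at the reactant end of the path at ωB97M-V/def2-TZVP//B3LYP-D3(BJ)/def2-SVP in the gas phase that comes to 85.8 kcal/mol. Between the two ends it gives a reaction energy in electronic energy between the minima at the two ends of the path at ωB97M-V/def2-TZVP//B3LYP-D3(BJ)/def2-SVP in the gas phase that comes to 82.5 kcal/mol. And the shift of the climb against the geometry's own level? In the calculation, going from B3LYP-D3(BJ)/def2-SVP to ωB97M-V/def2-TZVP//B3LYP-D3(BJ)/def2-SVP, in electronic energy in the gas phase, lowers the barrier, counted from the minimum at the reactant end of the path, by 1.9 kcal/mol.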